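The bonds to be made in `CC[N:3]=[N+:9]=[N-:7].COC(=O)OC[C:4]#[CH:2]>>CC[n:3]1[n:9][n:7][c:4](COC(=O)OC)[cH:2]1` are N3-C2 and N7-C4; none is drawn as breaking.

The step drawn here, read from left to right, is a 1,3-dipolar cycloaddition of an azide to an alkyne.

What are the two molecules? The azide `CC[N:3]=[N+:9]=[N-:7]` carries an ethyl group on N3, the formal positive charge on the middle nitrogen N9, and the formal negative charge on the terminal nitrogen N7. The alkyne `[CH:2]#[C:4]COC(=O)OC` ends in C2, which bears a hydrogen. Its inner carbon, C4, bears a methylene group, and an oxygen links that methylene group to a carbonate group capped by a methyl group.

What do the new bonds close? They close a five-membered ring in the product. In that ring, C2 stands between N3 and C4, and N9 stands between N3 and N7.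

What becomes of the multiple bonds? N9-N7, drawn double in the azide, and C2-C4, drawn triple in the alkyne, are both ring bonds of the product, and the product is drawn with no formal charges.

One level serves throughout, B3LYP-D3(BJ)/def2-SVP, and the energies are electronic; a solvent model enters by single points alone, on the geometries optimised in the gas phase; as its zero a barrier has the separated molecules. In the gas phase this step's barrier is 11.6 kcal/mol; in a conductor-like polarizable continuum model of acetonitrile it is 13.4 kcal/mol: a change of +1.8 kcal/mol. With 486 steps of this class counted, the median of the shifts is +2.0 kcal/mol, and +1.0 kcal/mol to +3.1 kcal/mol is the span of eight in ten; this step is one of the counted; it lies within that span. Should a further step of the class come up, the class's rule gives that step's barrier in the conductor-like model of acetonitrile as the one in the gas phase plus 2.0 kcal/mol, plus or minus 1.1 kcal/mol, the farthest that the span runs from its median; the margin speaks of the shift alone and leaves open whether the continuum model is right; with 1.1 kcal/mol of margin on 2.0 kcal/mol, eight cases of ten share the sign of the shift, while its size runs from +1.0 kcal/mol to +3.1 kcal/mol. Worked through for this step, 11.6 kcal/mol plus 2.0 kcal/mol equals 13.6 kcal/mol, while the conductor-like model of acetonitrile gives 13.4 kcal/mol; the gap, 0.2 kcal/mol, lies inside the margin; had nothing been added, 1.8 kcal/mol would lie between the two.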